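Read from left to right, the step is `CC(C)=[C:3]=[O:6].CC[C:8](C)=[C:7]=O>>CC[C@@:8]1(C)[C:3](=C(C)C)[O:6][C:7]1=O`. In the left-hand molecule, C3 carries O6 through a double bond, and its other double bond leads to a carbon bearing two methyl groups. In the right-hand molecule, C8 bears one methyl group and one ethyl group and is doubly bonded to C7, which in turn carries its own oxygen. C8-C3 forms and C7-O6 forms. C8-C7 drops to a single bond, and C3-O6 drops to a single bond. The product has a ring of four atoms, C8, C3, O6 and C7. In that ring C7 keeps its oxygen as a carbonyl group, C3 keeps its double bond to the dimethyl-substituted carbon outside the ring, and C8 holds the methyl and ethyl groups.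

As drawn, from left to right, this step is a [2+2] cycloaddition of two ketenes to a 4-alkylidene beta-lactone (the diketene type).

The saddle point and the minima on both sides were optimised at B3LYP-D3(BJ)/def2-SVP. Every other level in this discussion is a single-point energy on those same structures. How high is the barrier at the level of the geometry? What does each of the other levels give, and how far does each lie from that first number?

Unless something else is named, an energy here is an electronic energy at B3LYP-D3(BJ)/def2-SVP in the gas phase, and a barrier is counted from the separated molecules. For the step at hand, the calculation finds a 21.3 kcal/mol barrier in electronic energy above the separated molecules at B3LYP-D3(BJ)/def2-SVP in the gas phase. The first single point keeps the density functional and exchanges the basis set. Its result is a 20.3 kcal/mol barrier in electronic energy above the separated molecules at B3LYP-D3(BJ)/6-31G(d)//B3LYP-D3(BJ)/def2-SVP in the gas phase. The next single point brings in a second functional. There the barrier entry is a 23.1 kcal/mol barrier in electronic energy above the separated molecules at M06-2X/6-311+G(d,p)//B3LYP-D3(BJ)/def2-SVP in the gas phase. A third functional then appears with two basis sets. One of these single points yields a 23.5 kcal/mol barrier in electronic energy above the separated molecules at ωB97X-D/6-311+G(d,p)//B3LYP-D3(BJ)/def2-SVP in the gas phase. The other yields a 22.7 kcal/mol barrier in electronic energy above the separated molecules at ωB97X-D/def2-SVP//B3LYP-D3(BJ)/def2-SVP in the gas phase.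

Now the reaction energies, from the two separate ketenes to the ring product, in the same sequence. The calculation starts with a reaction energy of -36.8 kcal/mol in electronic energy between the separate, relaxed molecules of the two sides at B3LYP-D3(BJ)/def2-SVP in the gas phase. Exchanging the basis set gives a reaction energy of -37.7 kcal/mol in electronic energy between the separate, relaxed molecules of the two sides at B3LYP-D3(BJ)/6-31G(d)//B3LYP-D3(BJ)/def2-SVP in the gas phase. The second functional gives a reaction energy of -36.3 kcal/mol in electronic energy between the separate, relaxed molecules of the two sides at M06-2X/6-311+G(d,p)//B3LYP-D3(BJ)/def2-SVP in the gas phase. For the third functional, one entry is a reaction energy of -37.5 kcal/mol in electronic energy between the separate, relaxed molecules of the two sides at ωB97X-D/6-311+G(d,p)//B3LYP-D3(BJ)/def2-SVP in the gas phase. Its other entry is a reaction energy of -42.9 kcal/mol in electronic energy between the separate, relaxed molecules of the two sides at ωB97X-D/def2-SVP//B3LYP-D3(BJ)/def2-SVP in the gas phase.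

How far, then, does each single point stand from the barrier at the level of the geometry? For the exchange of basis set, going from B3LYP-D3(BJ)/def2-SVP to B3LYP-D3(BJ)/6-31G(d)//B3LYP-D3(BJ)/def2-SVP, in electronic energy in the gas phase, moves the barrier, counted from the separated molecules, by 1.0 kcal/mol, which counts as about the same. For the second functional, going from B3LYP-D3(BJ)/def2-SVP to M06-2X/6-311+G(d,p)//B3LYP-D3(BJ)/def2-SVP, in electronic energy in the gas phase, raises the barrier, counted from the separated molecules, by 1.8 kcal/mol. For the third functional, going from B3LYP-D3(BJ)/def2-SVP to ωB97X-D/6-311+G(d,p)//B3LYP-D3(BJ)/def2-SVP, in electronic energy in the gas phase, raises the barrier, counted from the separated molecules, by 2.2 kcal/mol. For its remaining entry, going from B3LYP-D3(BJ)/def2-SVP to ωB97X-D/def2-SVP//B3LYP-D3(BJ)/def2-SVP, in electronic energy in the gas phase, raises the barrier, counted from the separated molecules, by 1.4 kcal/mol.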